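`[CoH:5]<-1(<-[P:2](c2ccccc2)(C)C)(<-[C-]#[O+])(<-[C-]#[O+])<-[CH:1](=[CH2:3]1)[C@]1(C)[C@@H](CC2=C([C@@H](C=C[C@@H]2O)O)C1)C(=C)C`

The organic partner is a fused bicyclic diol carrying a methyl and an isopropenyl group, and the vinyl group on its quaternary ring carbon sits side-on on Co5 through C1 and C3. The step runs `[CoH:5]<-1(<-[P:2](c2ccccc2)(C)C)(<-[C-]#[O+])(<-[C-]#[O+])<-[CH:1](=[CH2:3]1)[C@]1(C)[C@@H](CC2=C([C@@H](C=C[C@@H]2O)O)C1)C(=C)C>>[Co:5](<-[P:2](C)(C)c1ccccc1)(<-[C-]#[O+])([CH2:3][CH2:1][C@@]1(C)CC2=C(C[C@H]1C(C)=C)[C@@H](O)C=C[C@H]2O)<-[C-]#[O+]`. The step is a hydride shift from cobalt to the inner carbon of a bound alkene. At the start Co5 holds dimethylphenylphosphine and two carbon monoxide ligands, and the hydride H5 sits on the same metal. The source of both energies and geometries is OrbMol v2, which is a neural network potential; OrbMol v2 was fitted to ωB97M-V/def2-TZVPD, and a small network taught at this level on similar steps corrected both geometries and energies. At the start the alkene is already lined up with the bond from Co5 to H5. At the start P2 stands opposite H5 on Co5, and at the end it stands beside H5.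

The forecaster had the drawing, the kind of step, the method and a note on the starting form, and no number. The forecaster saw a crowded, saturated cobalt hydride turning into an unsaturated alkyl, probably steadied by a weak agostic contact from the new C1-H5 bond. It reasoned that the carbon monoxide ligands withdrew electron density and left the metal-hydrogen bond weak, and that the phosphine pushed density into that bond, making H5 hydridic and mobile. It judged that the start needed little reorganisation and expected a small barrier. It weighed the quaternary carbon beside C1, reasoning that this group slowed hydrogen delivery a little but also loosened the alkene in the start, while cobalt ending on the unhindered C3 relieved crowding. It expected mild exothermicity, with a metal-hydrogen bond and an alkene pi bond traded for a strong carbon-hydrogen bond and a metal-carbon sigma bond, at the cost of an electron pair of coordination. From these energies it inferred an early-to-central saddle point, with Co5-H5 stretched only slightly and C1-H5 still long.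

The scale is gas-phase electronic energy, from the starting form. The computation yields a climb of 2.8 kcal/mol to the saddle point. The path was followed from a single initial conformer. The second minimum sits 4.0 kcal/mol below the first, and the profile also holds a return barrier of 6.8 kcal/mol.

Turning to the geometry, C1-H5 forms while Co5-H5 and Co5-C1 turn into an agostic contact. C1-H5 is 1.65 Å in the transition structure and 1.18 Å in the second minimum. Co5-H5 moves from 1.47 Å in the first minimum to 1.49 Å at the saddle point and to 1.74 Å in the second minimum. Co5-C1 is 2.27 Å in the first minimum, 2.16 Å in the transition state and 2.22 Å in the second minimum. At the saddle point Co5-C3 is 2.07 Å, in the second minimum 1.95 Å. C1-C3 passes from 1.36 Å through 1.40 Å in the transition structure to 1.49 Å. At the saddle point the angle Co5-H5-C1 comes to 87°. The drawing leaves it out, but at the end H5 and C1 are still held by Co5, an agostic contact.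

The verdicts follow. On the barrier the forecaster named 8.0 kcal/mol, which is 5.2 kcal/mol too high, and for the end minus the start the forecast was -5.0 kcal/mol, 1.0 kcal/mol too low. On C1-H5 at the transition state the forecaster said 1.66 Å, which is 0.01 Å too long. The guess for Co5-H5 at the saddle, 1.53 Å, ended up 0.04 Å too long.

Caveats complete the answer. In one direction, forward or back, the barrier lies near the method's error. Zero-point energy is left out of the electronic energies, while a hydrogen moves in this step. All three points were treated as singlets. Forms with the ligands rearranged were not computed, and no other reactive group of the molecule was examined. The drawing fixed which carbon ends on cobalt, and the calculation did not choose it.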